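The bonds to make and break can be read from `Clc1cc[nH:5][c:9](=[O:4])c1.[OH2:6]>>Clc1cc[n:5][c:9]([OH:4])c1.[OH2:6]`: H5-O6 and O4-H6 form, while H5-N5 and O6-H6 break. The step drawn here, read from left to right, is a tautomerisation by a 1,3-proton shift over one relay molecule. Partner A is `[O:4]=[c:9]1cc(Cl)cc[nH:5]1`, which bears O4, N5, H5 and C9, and partner B is `[OH2:6]`, which bears O6 and H6.

The ring is six-membered and carries one chlorine. That chlorine stands on the ring carbon opposite N5, so it has no direct bond to N5 or C9. The reacting part of the ring is short: C9 is bonded to both N5 and O4. On the left, O4 is doubly bonded to C9 and H5 sits on N5. On the right, O4 carries the former H6, N5 has lost H5, and C9-O4 drops to a single bond. Partner B hands H6 to O4 and takes H5 from N5, so it ends up as the same molecule, holding a different hydrogen.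

Does partner B pass on one hydrogen while the other waits, or do both move in one go? Along the path the bonds change in one stage. Looking at the hydrogen that lands on O4, along the path O4-H6 and O6-H6 change together, and along the path O4-H6 and H5-O6 change together.

What do the four bonds look like at the top of the path? The optimised structure has H5-O6 at 1.26 Å and O4-H6 at 1.16 Å and H5-N5 at 1.25 Å and O6-H6 at 1.28 Å at the transition state. Where does that point lie between the two ends? Here charges are IAO charges and bond orders are Wiberg bond orders in the IAO basis. On average the four forming and breaking bonds stand at 53% of their change in bond order at the transition state, and the saddle point is central. And what has become of C9-O4 at that point? The structure shows a bond order of 1.26 for C9-O4 at the transition state.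

Which partner gives up electrons on the way there? Partner A has given up 0.07 e of charge at the transition state, and partner B has taken up 0.07 e of charge at the transition state.

Now the cost. What does it take to bend each partner into shape, and what comes back when they meet? For the energies, unless the sentence names something else, read every energy as enthalpy at B3LYP-D3(BJ)/ma-def2-SVP (with p functions on hydrogen) in a conductor-like polarizable continuum model of water and every barrier as measured from the separated molecules; the geometries were optimised in that medium too. The 23.1 kcal/mol of electronic energy to distort partner A, the 32.6 kcal/mol of electronic energy to distort partner B and the electronic interaction energy of -45.5 kcal/mol between them add up to the barrier of 10.2 kcal/mol in electronic energy above the separated molecules at B3LYP-D3(BJ)/ma-def2-SVP (with p functions on hydrogen) in a conductor-like polarizable continuum model of water.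

How high is the step in enthalpy? The calculation gives a 6.3 kcal/mol barrier at B3LYP-D3(BJ)/ma-def2-SVP (with p functions on hydrogen) in a conductor-like polarizable continuum model of water, in enthalpy, above the separated molecules. Where does the step end? Its far side comes with a 6.8 kcal/mol reaction energy at B3LYP-D3(BJ)/ma-def2-SVP (with p functions on hydrogen) in a conductor-like polarizable continuum model of water, in enthalpy, between the separate, relaxed molecules of the two sides.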